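All the forecaster had to go on was a drawing and a list of the bonds that change; it had no energy, no length and no orbital from the calculation. The step as drawn is `CC(=O)[N-:3]/[N+:8](C)=[N:6]/C.C[C:4]#[C:2]C(F)(F)F>>CC(=O)[N:3]1[N:8](C)[N:6](C)[C:2](C(F)(F)F)=[C:4]1C`. The step drawn here, read from left to right, is a 1,3-dipolar cycloaddition of an azimine to an alkyne. Partner A is `C/[N:6]=[N+:8](\C)[N-:3]C(C)=O`, which bears N3, N6 and N8, and partner B is `C[C:4]#[C:2]C(F)(F)F`, which bears C2 and C4.

Start with the drawing. In partner A the acetyl group sits on N3, which carries the formal negative charge. The inner nitrogen N8 carries a methyl group and the formal positive charge, and N6 at the far end carries a methyl group too. In partner B the trifluoromethyl group sits on C2 and a methyl group sits on C4. Two bonds form, N6-C2 and N3-C4, so a ring of five atoms closes. N6-N8 drops to a single bond, and the triple bond between C2 and C4 is a double bond in the ring.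

The forecaster reasoned that N3 should remain the electron-rich end of the dipole despite the acetyl group on it. It reasoned that the trifluoromethyl group would pull electrons away from C2 and leave C4 as the site a nucleophile would seek. The forecaster concluded that N3-C4 should be the bond further on at the saddle point. It expected N6-C2 to hang back because the methyl group on N6 and the trifluoromethyl group on C2 would get in each other's way. For the barrier, the forecaster judged that the acetyl group would cost the reactive dipole something and that the alkyne would be activated but hard to reach. The forecaster pictured long forming bonds and a triple bond only beginning to bend, and it judged that the transition state would be central.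

Now to the calculation, and first to the height of the climb. For all the energies, what follows is electronic energy at ωB97M-V/def2-TZVP on geometries from B3LYP-D3(BJ)/def2-SVP in the gas phase wherever nothing else is named, with each barrier counted from the separated molecules. On the geometries optimised at B3LYP-D3(BJ)/def2-SVP, the saddle point's and those of the minima on both sides, the barrier in electronic energy above the separated molecules in the gas phase comes to 8.6 kcal/mol at M06-2X/def2-TZVP, 7.2 kcal/mol at ωB97X-D/6-311+G(d,p) and 7.0 kcal/mol at ωB97M-V/def2-TZVP. The blind forecast of 18.0 kcal/mol for the barrier in electronic energy above the separated molecules at ωB97M-V/def2-TZVP//B3LYP-D3(BJ)/def2-SVP in the gas phase was 11.0 kcal/mol too high. The whole step, from the two starting molecules to the ring, comes to a reaction energy of -67.6 kcal/mol in electronic energy between the separate, relaxed molecules of the two sides at ωB97M-V/def2-TZVP//B3LYP-D3(BJ)/def2-SVP in the gas phase.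

What goes into the climb? Each molecule pays for being bent into its saddle-point shape: the electronic distortion energy of partner A at B3LYP-D3(BJ)/def2-SVP in the gas phase, 10.9 kcal/mol, is smaller than that of partner B, 12.3 kcal/mol. Against this cost stands an electronic interaction energy of -22.5 kcal/mol between the two distorted partners at the transition state at B3LYP-D3(BJ)/def2-SVP in the gas phase. The orbitals of the two partners are the next thing to look at. Partner A has the HOMO of partner A at -6.4 eV at B3LYP-D3(BJ)/def2-SVP and the LUMO of partner A at -1.7 eV at B3LYP-D3(BJ)/def2-SVP, and partner B has the HOMO of partner B at -8.2 eV at B3LYP-D3(BJ)/def2-SVP and the LUMO of partner B at 0.1 eV at B3LYP-D3(BJ)/def2-SVP. Pairing them across the two molecules, the gap from the HOMO of partner A to the LUMO of partner B at B3LYP-D3(BJ)/def2-SVP, 6.5 eV, and the gap from the HOMO of partner B to the LUMO of partner A at B3LYP-D3(BJ)/def2-SVP, 6.5 eV, are about the same.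

The geometry of the saddle point comes next. This structure carries a single imaginary frequency of 314i cm-1, and in it the reacting atoms form a ring of five atoms. The bond to the carbon bearing the trifluoromethyl group shows N6-C2 measuring 2.17 Å at the transition state. The forecast of 2.40 Å for N6-C2 was 0.23 Å too long. The bond from the acylated nitrogen shows N3-C4 measuring 2.20 Å. The forecast of 2.15 Å for N3-C4 was 0.05 Å too short, which counts as a hit. In the finished ring these two bonds have settled at N6-C2 measuring 1.42 Å at the product end of the path and N3-C4 measuring 1.44 Å.

Lengths tell only part of it, and bond orders and charges fill in the rest. Charges are IAO charges and bond orders are Wiberg bond orders in the IAO basis, at B3LYP-D3(BJ)/def2-SVP. The two new bonds come in with a bond order of 0.31 for N6-C2 at the transition state and a bond order of 0.29 for N3-C4. The old framework still has a bond order of 1.36 for N6-N8, a bond order of 2.40 for C2-C4 and a bond order of 1.25 for N8-N3. Between the two molecules, partner A has given up 0.05 e of charge at the transition state, and partner B has taken up 0.05 e of charge at the transition state.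

What does the path itself look like? Along the path the bonds change in one stage, and along the path N6-C2 and N3-C4 change together. N6-C2 and N3-C4 are about equally far along at the transition state, with a synchronicity of 0.98 at the transition state. In the motion across the saddle point, of the stretching of the two forming bonds in the imaginary mode, N6-C2 makes up 43%.

How far along the path does that put the saddle point? N6-C2 has covered 29% of the way to its product bond order at the transition state, and N3-C4 has covered 28% of the way to its product bond order. On average the two forming bonds stand at 29% of their change in bond order. The blind forecast that the transition state would be central does not hold: the saddle point is early.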